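`C[CH:2]=[C:9]=O.C[CH:4]=[C:8]=O`

How do I read this step, and how far is its reaction energy corrected?

Start with what the drawing puts on the reacting atoms. A methyl group sits on C2 in `C[CH:2]=[C:9]=O`, and a methyl group sits on C4 in `C[CH:4]=[C:8]=O`; these two molecules are the same compound, labelled apart. In each of them the neighbouring carbon, C9 in one and C8 in the other, carries a doubly bonded oxygen. The product side holds one molecule, `C[C@@H:2]1[C:9](=O)[C@H:4](C)[C:8]1=O`. The step drawn here, read from left to right, is a [2+2] cycloaddition of two ketenes to a cyclobutane-1,3-dione.

Two bonds form: C2-C8 joins the methyl-bearing carbon of one molecule to the oxygen-bearing carbon of the other, and C9-C4 joins the oxygen-bearing carbon of the one to the methyl-bearing carbon of the other. C2-C9 drops to a single bond. C4-C8 drops to a single bond. A ring of four carbons closes, in the sequence C2, C9, C4, C8, and methyl-bearing and oxygen-bearing carbons alternate in it. C2 and C4 each become a stereocentre, with the configuration given in the drawing.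

Everything here is at B3LYP-D3(BJ)/def2-SVP in the gas phase, the geometries and harmonic frequencies too; each reaction energy is the difference between the separate, relaxed molecules of the two sides: what the product side has, less what the reactant side has; throughout this class two molecules become one; 298.15 K, every species an ideal gas at 1 atm. The correction of this step is +16.7 kcal/mol: its reaction energy is -30.2 kcal/mol in electronic energy and -13.5 kcal/mol in free energy. The entropy term alone comes to +14.1 kcal/mol: the product is one molecule where two moved and turned freely, and that motion is now vibration; beside the entropy term stands +2.6 kcal/mol of zero-point energy and thermal enthalpy. Class aside, over 22,021 computed steps in which two molecules become one, none larger than 28 non-hydrogen atoms, the correction has a median of +18.1 kcal/mol, and four in five lie between +16.1 kcal/mol and +19.7 kcal/mol; a step of an unknown class can go by this: add 18.1 kcal/mol to its electronic reaction energy, give or take 2.0 kcal/mol. That margin comes from the classes counted, most of them cycloadditions, and does not hold for every class: many steps that join two molecules add only about 15 kcal/mol. The 52 steps counted for this class have their median correction at +16.6 kcal/mol, and four in five of the corrections lie between +15.8 kcal/mol and +17.3 kcal/mol; the step told here stands inside that range. To estimate the reaction energy in free energy of a further step of this class, add 16.6 kcal/mol to its electronic reaction energy and allow 0.8 kcal/mol (how far that range reaches from its median); neither margin says how accurate a reaction energy is at this level: each measures the spread of the correction. For this step the count of molecules alone leads to -12.1 kcal/mol, the calculation to -13.5 kcal/mol: a gap of 1.4 kcal/mol, inside the count's margin of 2.0 kcal/mol. The class's rule yields -30.2 kcal/mol plus 16.6 kcal/mol, that is -13.6 kcal/mol, and leaves 0.1 kcal/mol to the computed -13.5 kcal/mol: inside the class's margin of 0.8 kcal/mol; on this step the class's rule is the closer of the two.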